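A: Here is the step as drawn: `CC1NC(N[C@@H](C=1C(=O)OCC)c1[c:2]c(OC[CH:1]=[CH2:8])ccc1O)=S>>c1(c([C@@H]2C(=C(NC(=S)N2)C)C(OCC)=O)[c:2]2c(cc1)OC[C@H:1]2[CH2:8])O`. C2 is a benzene ring carbon with an open valence. One ring neighbour of C2 bears the allyl ether oxygen, and the other bears the heterocycle with the ester group and the thiocarbonyl.

B: And the allyl group?

A: The oxygen holds a methylene group, and that methylene holds C1, which is double-bonded to the terminal C8.

B: Which bonds have to change?

A: C1-C2 forms. C8-C1 falls to a single bond. Nothing breaks as drawn, and in the product the open valence sits on C8.

B: So what do we call it?

A: This is a five-membered ring closure by an aryl radical onto an allyl group.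

B: How close do C1 and C2 stand at the saddle point, and how far has the double bond stretched there?

A: The transition state has C1-C2 of length 2.35 Å in the transition structure and C8-C1 at 1.34 Å at the saddle point.

B: What do the two minima give for comparison?

A: The optimised structures have C8-C1 of length 1.32 Å at the path's start and C8-C1 at 1.48 Å at the path's end. The new bond stands as C1-C2 at 1.52 Å at the path's end.

B: How high is the climb?

A: For energies, barriers count from the reactant-side minimum, in gas-phase electronic energy. Behind both geometries and energies stands OrbMol v2, a neural network potential. The step has a 2.1 kcal/mol barrier. The path started from a single starting conformer.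

B: And where does the step finish?

A: The calculation gives a reaction energy of -34.0 kcal/mol from the first minimum to the last. The potential was fitted to ωB97M-V in def2-TZVPD.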